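`[CH:5]#[N+:2][NH-:7].CC(=O)N(C)[CH:3]=[CH2:9]`

Five atoms make up the ring in which the bonds change: C5, N2 and N7 of the three-atom partner `[CH:5]#[N+:2][NH-:7]`, and C3 and C9 of the vinyl group in `CC(=O)N(C)[CH:3]=[CH2:9]`. C5-C3 forms and N7-C9 forms in the same step, and the ring is then that of `CC(=O)N(C)[C@H:3]1[CH:5]=[N:2][NH:7][CH2:9]1`. C5-N2, drawn triple in the reactant, is a double bond in the product, and C3-C9 drops to a single bond. C3 carries the amide nitrogen with its methyl and acetyl groups; C9 is the methylene end.

How high is the saddle point of this step, and what does the answer depend on when the saddle point itself stays the same? A convention has to be fixed: unless something else is named, an energy here is an electronic energy at ωB97M-V/def2-TZVP on geometries from B3LYP-D3(BJ)/def2-SVP in the gas phase, and a barrier is counted from the separated molecules. On that basis the calculation gives a 12.0 kcal/mol barrier in electronic energy above the separated molecules at ωB97M-V/def2-TZVP//B3LYP-D3(BJ)/def2-SVP in the gas phase.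

What does each further kind of energy do to this figure? Starting with the vibrational ground level, going from electronic energy to electronic energy with zero-point energy at B3LYP-D3(BJ)/def2-SVP in the gas phase raises the barrier, counted from the separated molecules, by 1.4 kcal/mol. The thermal terms come next: going from electronic energy to enthalpy at B3LYP-D3(BJ)/def2-SVP in the gas phase moves the barrier, counted from the separated molecules, by 0.6 kcal/mol, which counts as about the same. For the free energy, going from electronic energy to free energy (harmonic, 1 atm) at B3LYP-D3(BJ)/def2-SVP in the gas phase raises the barrier, counted from the separated molecules, by 12.9 kcal/mol, and the computed result is a 24.9 kcal/mol barrier in free energy (harmonic, 1 atm) above the separated molecules at ωB97M-V/def2-TZVP//B3LYP-D3(BJ)/def2-SVP in the gas phase.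

Two choices remain within the free energy. One is the handling of the low vibrational modes, and with the alternative treatment the saddle point stands at a 25.4 kcal/mol barrier in free energy (low modes after Grimme, 1 atm) above the separated molecules at ωB97M-V/def2-TZVP//B3LYP-D3(BJ)/def2-SVP in the gas phase. The other is the standard state. The standard state of a free energy for dissolved species is a fixed reference concentration of one mole per litre for every species, in place of the reference pressure used for an ideal gas. With the harmonic treatment, going from electronic energy to free energy (harmonic, 1 M) at B3LYP-D3(BJ)/def2-SVP in the gas phase raises the barrier, counted from the separated molecules, by 11.0 kcal/mol. The same saddle point is then quoted as a 23.0 kcal/mol barrier in free energy (harmonic, 1 M) above the separated molecules at ωB97M-V/def2-TZVP//B3LYP-D3(BJ)/def2-SVP in the gas phase.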